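Which bonds have to be made and broken in `c1ccc(C[C:9]2=[CH:7][CH:8]=[CH:4][C@@H:2]2[SiH3:1])cc1>>c1ccc(C[C:9]2=[CH:2][C@@H:4]([SiH3:1])[CH:8]=[CH:7]2)cc1`? Si1-C4 has to form and Si1-C2 has to break. As drawn, from left to right, this step is a [1,5]-sigmatropic shift of a silyl group around a cyclopentadiene ring.

Take the structures apart with me. What is the reactant? It is a five-membered carbon ring with two double bonds and one saturated ring carbon. That saturated carbon is C2, and it carries Si1 and one hydrogen. The silicon bears three hydrogens and no other group. Go round the ring from C2 and you meet C9, C7, C8 and C4, and C4 is joined back to C2. The double bonds lie between C9 and C7 and between C8 and C4.

What sits on these atoms? C9 has no hydrogen: it carries a benzyl group, a methylene joined to a phenyl ring. C7, C8 and C4 carry one hydrogen each. So the silicon starts on a carbon directly next to the carbon that bears the benzyl group.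

Where does the silicon go? It goes to C4, the ring neighbour of C2 on the side away from C9. C4 bears a single hydrogen, and it keeps that hydrogen. Its other neighbour, C8, also bears only a hydrogen.

What must the rest of the ring do? Look at the drawn double bonds on the two sides. C2-C9 rises to a double bond, and C8-C7 rises to a double bond. C4-C8 drops to a single bond, and C7-C9 drops to a single bond. You therefore have four ring bonds changing order in the same step, beside the one bond that forms and the one that breaks.

And what do you have in the product? It is again a five-membered carbon ring with two double bonds and one saturated ring carbon. The saturated carbon is now C4, carrying Si1 and its hydrogen, and it is drawn with a defined configuration, as C2 is in the reactant. C2 keeps one hydrogen and is now doubly bonded to C9. The benzyl group stays on C9, and C2 now stands as the one ring atom between C9 and the silicon-bearing C4.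

Energies are electronic, at B3LYP-D3(BJ)/def2-SVP in the gas phase, counted from the minimum at the reactant end of the path; how far a bond has come means the share made of its change in Wiberg bond order between the path's two ends. 14.5 kcal/mol up to the saddle point, +0.7 kcal/mol from end to end of the path. At the saddle point Si1-C4 measures 2.14 Å (bond order 0.45) and Si1-C2 measures 2.16 Å (bond order 0.41). 53%: so far, on the mean, the two forming and breaking bonds have come at the saddle point; over 152 steps of the class, computed alike, the median is 51%, and the middle eight tenths run from 49% to 54%: this step lies at the upper edge of that span. Of these steps the half with a reaction energy of +1.4 kcal/mol or under has its saddle points at a median of 50%, the other half at 52%: in this class the bonds have come less far at the saddle points of the steps with the lower reaction energies; this step is of the half with the lower reaction energies. Taken class by class, 87 classes computed alike: the classes' saddle points lie at a median of 27% in the third with the most downhill median reaction energies (-107.9 kcal/mol to -31.5 kcal/mol), 39% in the middle third, 51% in the third at the uphill end (-9.5 kcal/mol to +39.7 kcal/mol); this step's class, at +1.4 kcal/mol, belongs to the last third; for related steps textbooks know this direction, the more downhill the earlier the saddle point, as the Hammond postulate.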